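Which bonds have to be made, and which have to give way, among the labelled atoms of `CO[C:3](C)=[C:5]=O.COCC[CH:6]=[O:8]>>COCC[C@H:6]1[C@:3](C)(OC)[C:5](=O)[O:8]1`?

Two bonds form, C3-C6 and C5-O8. Nothing is severed outright: C3-C5 drops to a single bond, and C6-O8 drops to a single bond. The four labelled atoms stay linked throughout, each to the neighbour it started with, and each also gains one new neighbour from the other partner.

What does each partner bring to this? In the ketene `CO[C:3](C)=[C:5]=O`, C3 carries a methoxy group and a methyl group and is double bonded to C5. C5 has only two neighbours, C3 and its own oxygen, which is doubly bonded to it. In the aldehyde `COCC[CH:6]=[O:8]`, C6 carries one hydrogen and a two-carbon chain ending in a methoxy group, and it is double bonded to O8.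

What do the new bonds build? The product as drawn is `COCC[C@H:6]1[C@:3](C)(OC)[C:5](=O)[O:8]1`. In it C3 is joined to C6, C6 to O8, O8 to C5 and C5 to C3, so a four-membered ring closes, made of three carbons and one oxygen.

What has become of each atom in that ring? C3 now has four singly bonded neighbours: the methoxy oxygen, the methyl carbon, C5 and C6. C6 also has four: its hydrogen, the chain, C3 and O8. Both are stereocentres, and the drawn product fixes the configuration at each. C5 keeps its doubly bonded oxygen and gains O8, so it is the carbonyl carbon of a cyclic ester, with O8 as the ring oxygen. Neither methoxy group appears among the bonds that change.

How high is the barrier of this step?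

Each number in a solvent rests on single points at the gas-phase geometries, in electronic energy at B3LYP-D3(BJ)/def2-SVP, and is set against the gas phase; the barrier is counted from the complex of the two partners; up to 0.5 kcal/mol counts as about the same.

The calculation finds a barrier of 22.9 kcal/mol in the gas phase.

In the conductor-like model acetonitrile lowers the barrier by 0.9 kcal/mol and toluene lowers it by 0.5 kcal/mol: the second counts as about the same as in the gas phase.

In SMD acetonitrile lowers the barrier by 1.0 kcal/mol and toluene lowers it by 0.5 kcal/mol: the second counts as about the same as in the gas phase.

The conductor-like model and SMD lie within 0.5 kcal/mol of each other in the barrier, for each solvent.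

Charges are IAO charges.

The labelled atoms, as drawn, are C3 and C5 of the ketene and C6 and O8 of the aldehyde, and at them C3-C6 and C5-O8 form and C3-C5 and C6-O8 drop to single bonds.

At the transition state the labelled atoms bear about as much charge, signs aside, as at the reactant end of the path.

Of every 100 steps computed alike whose labelled atoms bear about as much charge, signs aside, at the transition state, acetonitrile in the conductor-like model lowers the barrier in 51, leaves it about the same in 33 and raises it in 16: this step is one of the 51 with the lower barrier; in SMD acetonitrile lowers this step's barrier.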